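Read as drawn, `c1ccc([N+:3](=[CH2:7])[O-:4])cc1.C=CC[CH:1]=[CH2:8]>>C=CC[C@@H:1]1[O:4][N:3](c2ccccc2)[CH2:7][CH2:8]1` places a phenyl group on the nitrogen N3, which also holds the oxygen O4 and the methylene end C7. N3 bears the formal positive charge and O4 the negative one. In the partner, the reacting double bond C1-C8 has an allyl group on C1 and two hydrogens on C8. The second double bond, at the far end of that allyl group, is drawn unchanged on both sides of the arrow. Two bonds form: C7-C8 and O4-C1. C7-N3 drops to a single bond, and C8-C1 drops to a single bond. The product holds a ring of five atoms, with the phenyl group on N3 and the allyl group on C1.

The step drawn here, read from left to right, is a 1,3-dipolar cycloaddition of a nitrone to an alkene.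

The saddle point of this step and the minima on both sides were optimised at B3LYP-D3(BJ)/def2-SVP. At the saddle point the reacting atoms form a ring of five atoms, and the shape is exo, with the allyl group as the reference. Every other level discussed here is a single point on those geometries. How high is the barrier on the optimised structures? What do the other levels give for the same saddle point, and how large is the shift at each of them? Energies are given in electronic energy at B3LYP-D3(BJ)/def2-SVP in the gas phase and a barrier is counted from the separated molecules, unless something else is named. For the optimised saddle point the calculation gives a barrier of 2.4 kcal/mol at B3LYP-D3(BJ)/def2-SVP in the gas phase, in electronic energy, above the separated molecules. The single point with the dispersion term taken off yields a barrier of 9.4 kcal/mol at B3LYP/def2-SVP//B3LYP-D3(BJ)/def2-SVP in the gas phase, in electronic energy, above the separated molecules. Changing functional and basis set at once leads to a barrier of 8.0 kcal/mol at ωB97M-V/def2-TZVP//B3LYP-D3(BJ)/def2-SVP in the gas phase, in electronic energy, above the separated molecules.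

Now the two ends of the step. The optimised minima carry a reaction energy of -39.4 kcal/mol at B3LYP-D3(BJ)/def2-SVP in the gas phase, in electronic energy, between the separate, relaxed molecules of the two sides. The single point with the dispersion term taken off comes out with a reaction energy of -30.4 kcal/mol at B3LYP/def2-SVP//B3LYP-D3(BJ)/def2-SVP in the gas phase, in electronic energy, between the separate, relaxed molecules of the two sides. Changing functional and basis set at once leads to a reaction energy of -40.0 kcal/mol at ωB97M-V/def2-TZVP//B3LYP-D3(BJ)/def2-SVP in the gas phase, in electronic energy, between the separate, relaxed molecules of the two sides.

What is still open is the size of each shift in the barrier, taken in the same order. The dispersion term comes first: at B3LYP-D3(BJ)/def2-SVP, in electronic energy, the D3(BJ) dispersion term lowers the barrier, counted from the separated molecules, by 7.0 kcal/mol. For the remaining level, in electronic energy in the gas phase, the change from B3LYP-D3(BJ)/def2-SVP to ωB97M-V/def2-TZVP//B3LYP-D3(BJ)/def2-SVP raises the barrier, counted from the separated molecules, by 5.6 kcal/mol.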